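The forecaster thought first of the aldehyde in this step, `CC[C:2]([CH:9]=[CH2:4])=[CH2:5].c1coc(C[CH:6]=[O:3])c1>>CC[C:2]1=[CH:9][CH2:4][O:3][C@H:6](Cc2ccco2)[CH2:5]1`: a simple alkyl aldehyde should make a poor partner for a diene.

The step drawn here, read from left to right, is a hetero-Diels-Alder reaction of a diene with a heterodienophile.

Partner A is `[CH2:4]=[CH:9][C:2](=[CH2:5])CC`, which bears C2, C4, C5 and C9, and partner B is `[O:3]=[CH:6]Cc1ccco1`, which bears O3 and C6.

What has to change can be read off the drawing. C2 carries the ethyl group. C5 is the methylene end bonded to C2, and C4 is the methylene end bonded to C9. C6 is the carbonyl carbon, bonded to O3 and to the methylene group that leads to the furan ring. Two bonds form, C5-C6 and C4-O3, and the product is a six-membered ring of C2, C9, C4, O3, C6 and C5. In the drawing, C2-C9 rises to a double bond. C5-C2 drops to a single bond, C9-C4 drops to a single bond and C6-O3 drops to a single bond. The furan ring looks the same on both sides of the arrow.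

How high should the barrier be? The forecaster reasoned that neither molecule was strongly polarized toward the other. It concluded that the addition would have no electronic assistance. The furylmethyl group on C6 should act mainly as an alkyl substituent, and it should have slight electronic influence. The forecaster expected a barrier befitting an unactivated aldehyde.

What lengths should the two forming bonds have? The forecaster reasoned that C6 was the electrophilic end of the carbonyl group. The ethyl group on C2 should make C5 the nucleophilic diene terminus. The forecaster pictured a compact C5-C6 distance at the transition state, and it expected a noticeably longer C4-O3 distance.

Where on the path should the transition state stand? The forecaster reasoned that the step would release energy as its new bonds formed. It concluded that the transition state should sit roughly midway along the path.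

What, then, does the calculation make of the energy? In what follows, the level is ωB97M-V/def2-TZVP//B3LYP-D3(BJ)/def2-SVP in the gas phase, the energies are given in electronic energy and a barrier is counted from the separated molecules, unless something else is named. The path computed for this step runs through the exo saddle point, though the endo one is lower in energy. The path runs in one stage. The calculation gives a reaction energy that comes to -30.3 kcal/mol between the separate, relaxed molecules of the two sides, in electronic energy at ωB97M-V/def2-TZVP//B3LYP-D3(BJ)/def2-SVP in the gas phase.

What does it cost to bring the two molecules into shape for the new bonds? Partner A demands 26.2 kcal/mol of electronic energy to distort partner A into its transition-state shape at B3LYP-D3(BJ)/def2-SVP in the gas phase. Partner B demands 15.3 kcal/mol of electronic energy to distort partner B into its transition-state shape at B3LYP-D3(BJ)/def2-SVP in the gas phase. Against these stands an electronic interaction energy of -22.6 kcal/mol between the two distorted partners at the transition state at B3LYP-D3(BJ)/def2-SVP in the gas phase. The 26.2 kcal/mol of electronic energy to distort partner A, the 15.3 kcal/mol of electronic energy to distort partner B and the electronic interaction energy of -22.6 kcal/mol between them add up to the barrier of 18.9 kcal/mol in electronic energy above the separated molecules at B3LYP-D3(BJ)/def2-SVP in the gas phase.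

The question of the barrier closes with a barrier of 24.0 kcal/mol above the separated molecules, in electronic energy at ωB97M-V/def2-TZVP//B3LYP-D3(BJ)/def2-SVP in the gas phase. The blind forecast of 29.0 kcal/mol for the barrier in electronic energy above the separated molecules at ωB97M-V/def2-TZVP//B3LYP-D3(BJ)/def2-SVP in the gas phase came out 5.0 kcal/mol too high.

Now the geometry. The new ring offers a yardstick, with C5-C6 at 1.53 Å at the product end of the path and C4-O3 at 1.41 Å.

The optimised structure of the transition state has C5-C6 at 2.07 Å at the transition state. The forecast of 2.05 Å for C5-C6 came out 0.02 Å too short, which counts as a hit.

The second forming bond appears there as C4-O3 at 2.05 Å. The forecast of 2.30 Å for C4-O3 came out 0.25 Å too long.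

Has charge moved between the two molecules on the way up? Here by bond order is meant the Wiberg bond order in the IAO basis, by charge the IAO charge, at B3LYP-D3(BJ)/def2-SVP. Partner A has given up 0.22 e of charge at the transition state, and partner B has taken up 0.22 e of charge at the transition state.

Which atoms carry that charge? The carbonyl group starts from C6 with a charge of 0.28 e at the reactant end of the path and O3 with a charge of -0.36 e. Its atoms then show C6 with a charge of 0.17 e at the transition state and O3 with a charge of -0.45 e. The diene ends start from C5 with a charge of -0.31 e at the reactant end of the path and C4 with a charge of -0.28 e. They then show C5 with a charge of -0.30 e at the transition state and C4 with a charge of -0.13 e.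

How far has the step come at the top of the climb? The forming bonds stand at C5-C6 with a bond order of 0.47 and C4-O3 with a bond order of 0.34. The bonds of the starting molecules stand at C2-C9 with a bond order of 1.37 and C5-C2 with a bond order of 1.40. Beside them come C9-C4 with a bond order of 1.50 and C6-O3 with a bond order of 1.46. C5-C6 has covered 47% of the way to its product bond order, and C4-O3 has covered 35% of the way to its product bond order. The two forming bonds have made 41% of their change in bond order on average. The blind forecast that the transition state would be central holds: this is a central transition state.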